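`O=[C:1]1[CH:4]=[C:6](OC(F)(F)F)[C@H:3]1F>>O=[C:1]=[CH:4]/[C:6](OC(F)(F)F)=[CH:3]\F`

`O=[C:1]1[CH:4]=[C:6](c2ccncc2)[C@@H:3]1F>>O=[C:1]=[CH:4]/[C:6](c1ccncc1)=[CH:3]\F`

As drawn, from left to right, either reaction is an electrocyclic ring opening of a cyclobutenone to a vinylketene.

The single change between the two structures is the group on C6: the trifluoromethoxy member carries a trifluoromethoxy group there, bonded through its oxygen, and the 4-pyridyl member carries a 4-pyridyl group, bonded through the ring carbon opposite the pyridine nitrogen. Each reactant is a four-membered carbon ring with a ketone in it. Around that ring, C1 is the carbonyl carbon, C4 bears a hydrogen and is double-bonded to C6, and C3 bears a hydrogen and a fluorine and closes the ring back to C1. In both members C1-C3 breaks and no new bond forms. C1-C4 rises to a double bond, C6-C3 rises to a double bond, and C4-C6 drops to a single bond. C6, the seat of the varied group, is an atom whose two ring bonds change order; it stands next to C3, one end of the bond that breaks. Each product is an open chain with a ketene unit, made of the oxygen, C1 and C4, at one end and a fluorine-bearing alkene carbon, C3, at the other; the varied group remains on C6, between the two.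

For either member a barrier is the height above the reactant at its lowest located minimum; gaps of 1.0 kcal/mol or less are left uncalled; one set of geometries, from B3LYP-D3(BJ)/def2-SVP, serves both levels; every barrier below is an electronic energy in the gas phase. The trifluoromethoxy member's barrier stands at 30.5 kcal/mol and the 4-pyridyl member's at 33.8 kcal/mol at B3LYP-D3(BJ)/def2-SVP; the trifluoromethoxy member's is the lower by 3.3 kcal/mol. At ωB97M-V/def2-TZVP the barrier is 34.5 kcal/mol for the trifluoromethoxy member and 36.9 kcal/mol for the 4-pyridyl member; between the two lies a gap of 2.4 kcal/mol, the trifluoromethoxy member being the lower. From B3LYP-D3(BJ)/def2-SVP to ωB97M-V/def2-TZVP the trifluoromethoxy member's barrier moves by +4.0 kcal/mol and the 4-pyridyl member's by +3.1 kcal/mol; the gap, the 4-pyridyl member's barrier less the trifluoromethoxy member's, goes from +3.3 kcal/mol to +2.4 kcal/mol: a move of 0.9 kcal/mol. Over 350 counted pairs, made of 307 reactions of this class, a barrier's move has a median size of 3.1 kcal/mol, a gap's move one of 0.5 kcal/mol, and eight of ten gaps move by no more than 0.9 kcal/mol; among the 237 pairs with a called gap at B3LYP-D3(BJ)/def2-SVP the order is the same at ωB97M-V/def2-TZVP for 192, the other way round for none and too close to call for 45; the count takes in this pair too. With a further pair of the class in view, the gap at B3LYP-D3(BJ)/def2-SVP carries over to ωB97M-V/def2-TZVP as it is, within 0.9 kcal/mol in eight cases of ten; against a gap's 0.5 kcal/mol, a barrier's own median move is 3.1 kcal/mol: twice as much or more; these numbers leave aside how near either level comes to the truth. Worked on this pair: a move of 0.9 kcal/mol, within the allowance of 0.9 kcal/mol; the pair's order holds: the trifluoromethoxy member has the lower barrier at B3LYP-D3(BJ)/def2-SVP and at ωB97M-V/def2-TZVP.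

How often such an estimate holds was counted on some computed cases of the class; for further cases it may hold less often.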